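In `F[C:6](=[CH2:8])/[CH:9]=[C:3](/F)[CH3:2]>>F/[C:6]([CH3:8])=[CH:9]/[C:3](F)=[CH2:2]`, a fluorine sits on C3 and another on C6, and the two fluorine-bearing carbons are linked through C9, which carries one hydrogen. C3 also bears the methyl carbon C2, which holds H2, while C6 bears the methylene end C8. The two carbons that exchange H2 are therefore each one atom away from a fluorine-bearing carbon, and neither carries a fluorine itself. The drawing demands that H2-C8 forms and H2-C2 breaks. C2-C3 and C9-C6 rise to double bonds, while C3-C9 and C6-C8 drop to single bonds.

The step drawn here, read from left to right, is a [1,5]-sigmatropic hydrogen shift.

The molecules on the two sides of this step are the same, though atoms have changed places: the step is degenerate.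

The forecaster reasoned that the chain must take up an s-cis arrangement for H2 to bridge C2 and C8. It expected the lowest reactant minimum to be the extended s-trans form, and it reasoned that reaching the s-cis form would be part of the barrier. The forecaster judged that fluorines on the inner carbons should neither strongly stabilise nor destabilise the cyclic transition state. The barrier should then lie near that of the fluorine-free parent plus this conformational cost. The product should emerge in the s-cis geometry as well, and the forecaster expected it to lie above the extended reactant.

How high, then, is the saddle point? Unless something else is named, barriers are counted from the reactant at its lowest located minimum and given in electronic energy, in the gas phase, at ωB97M-V/def2-TZVP//B3LYP-D3(BJ)/def2-SVP. For the step as drawn, the calculation gives a barrier of 39.6 kcal/mol at ωB97M-V/def2-TZVP//B3LYP-D3(BJ)/def2-SVP in the gas phase, in electronic energy, above the reactant at its lowest located minimum. The blind forecast of 38.0 kcal/mol for the barrier in electronic energy above the reactant at its lowest located minimum at ωB97M-V/def2-TZVP//B3LYP-D3(BJ)/def2-SVP in the gas phase came out 1.6 kcal/mol too low, which counts as a hit.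

The minimum at the reactant end of the path is a starting point of its own. From there the count comes to a barrier of 38.4 kcal/mol at ωB97M-V/def2-TZVP//B3LYP-D3(BJ)/def2-SVP in the gas phase, in electronic energy, above the minimum at the reactant end of the path.

Next comes the level of theory. One set of structures, the saddle point and the minima on both sides as optimised at B3LYP-D3(BJ)/def2-SVP, gives a barrier in electronic energy above the reactant at its lowest located minimum in the gas phase of 37.2 kcal/mol at B3LYP-D3(BJ)/def2-SVP, 39.0 kcal/mol at ωB97X-D/6-311+G(d,p), 38.4 kcal/mol at ωB97X-D/def2-SVP, 39.0 kcal/mol at ωB97X-D/def2-TZVP and 39.6 kcal/mol at ωB97M-V/def2-TZVP. Three shifts can be read against the level on which the geometries were optimised. From B3LYP-D3(BJ)/def2-SVP to ωB97X-D/def2-SVP//B3LYP-D3(BJ)/def2-SVP the barrier, counted from the reactant at its lowest located minimum, rises by 1.2 kcal/mol; both barriers are in electronic energy in the gas phase. Likewise, from B3LYP-D3(BJ)/def2-SVP to ωB97X-D/6-311+G(d,p)//B3LYP-D3(BJ)/def2-SVP the barrier, counted from the reactant at its lowest located minimum, rises by 1.8 kcal/mol; both barriers are in electronic energy in the gas phase. In the same way, from B3LYP-D3(BJ)/def2-SVP to ωB97X-D/def2-TZVP//B3LYP-D3(BJ)/def2-SVP the barrier, counted from the reactant at its lowest located minimum, rises by 1.8 kcal/mol; both barriers are in electronic energy in the gas phase.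

The step leads on to its product. The path ends at a reaction energy of 0.0 kcal/mol at ωB97M-V/def2-TZVP//B3LYP-D3(BJ)/def2-SVP in the gas phase, in electronic energy, between the minima at the two ends of the path. The geometry's own level returns a reaction energy of 0.0 kcal/mol at B3LYP-D3(BJ)/def2-SVP in the gas phase, in electronic energy, between the minima at the two ends of the path. Another count gives a reaction energy of 0.0 kcal/mol at ωB97M-V/def2-TZVP//B3LYP-D3(BJ)/def2-SVP in the gas phase, in electronic energy, between the reactant and the product, each at its lowest located minimum. The blind forecast of 2.0 kcal/mol for the reaction energy in electronic energy between the reactant and the product, each at its lowest located minimum at ωB97M-V/def2-TZVP//B3LYP-D3(BJ)/def2-SVP in the gas phase came out 2.0 kcal/mol too high, which counts as a hit.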